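How high is the barrier for this step, and what does its transition state look like: `N#Cc1ccc(-c2ccc(-[c:6]3[n:1][s:5][c:7](=O)[o:4]3)cc2)cc1>>N#Cc1ccc(-c2ccc([C:6]#[N+:1][S-:5])cc2)cc1.O=[C:7]=[O:4]`?

The forecaster thought at once of carbon dioxide lying ready in the ring, with the carbonyl carbon C7 flanked by S5 and O4. Before following that thought, let us read the drawing with care. The ring has five members: C6, N1, S5, C7 and O4. The biphenyl with its cyano group sits on C6. On the right, C6 and N1 are drawn with a triple bond, N1 bears a positive formal charge and S5 a negative one. The step drawn here, read from left to right, is a loss of carbon dioxide from a 1,3,4-oxathiazol-2-one to a nitrile sulfide. Two bonds break, C6-O4 and S5-C7, and no bond is drawn as new.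

Now the reasoning toward the barrier. The forecaster reasoned that the cost would come from stretching the two ring bonds while the delocalisation of the heterocycle was lost. It expected the new pi bonds of carbon dioxide and of the nitrile sulfide to repay that cost only in part. The forecaster reasoned that the aryl group on C6 would stabilise the developing nitrile sulfide by delocalisation. It reasoned that the distant cyano group would add slightly to that help by pulling electron density through the biphenyl. The forecaster judged that these effects would lower the barrier only a little, and it guessed a figure from that balance.

The lengths came next. The forecaster reasoned that S5-C7 would stretch further, since it expected that bond to be the longer and weaker one and expected the carbonyl carbon to gain most by becoming linear. It reasoned that C6-O4 would stretch less, because that bond would start out shorter and stronger. The forecaster argued that the high-energy nitrile sulfide would make the step roughly thermoneutral to endothermic. It concluded that the transition state would be central.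

Let us now go through the calculation, one item at a time. It locates a transition state with a single imaginary frequency of 413i cm-1. In that motion, C6-O4 makes up 59% of the stretching of the two breaking bonds in the imaginary mode, and S5-C7 makes up 41% of the stretching of the two breaking bonds in the imaginary mode. As for the course of the reaction, the path has a single stage.

Take the two breaking bonds one by one. The optimised ring has C6-O4 at 1.37 Å at the reactant end of the path, and the saddle structure has C6-O4 at 2.04 Å at the transition state. The forecast of 1.85 Å for C6-O4 was 0.19 Å too short. The sulfur side starts from S5-C7 at 1.79 Å at the reactant end of the path and comes to S5-C7 at 2.21 Å at the transition state. The forecast of 2.35 Å for S5-C7 was 0.14 Å too long, which counts as a hit. The guess that S5-C7 would stretch further does not hold, though: C6-O4 lengthens more.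

Now for the height of the climb. Barriers are counted from the minimum at the reactant end of the path; unless something else is named they are given in enthalpy, in the gas phase, at ωB97M-V/def2-TZVP//B3LYP-D3(BJ)/def2-SVP. Take the medium to begin with: going from the gas phase to the SMD (solvation model based on density) continuum model of acetonitrile at B3LYP-D3(BJ)/def2-SVP, in electronic energy, lowers the barrier, counted from the reactant at its lowest located minimum, by 1.8 kcal/mol. In the other medium, going from the gas phase to the SMD (solvation model based on density) continuum model of toluene at B3LYP-D3(BJ)/def2-SVP, in electronic energy, moves the barrier, counted from the reactant at its lowest located minimum, by 1.0 kcal/mol, which counts as about the same. Then come the methods, side by side: the barrier in enthalpy above the minimum at the reactant end of the path in the gas phase, always with the saddle point and the minima on both sides as optimised at B3LYP-D3(BJ)/def2-SVP, comes to 32.6 kcal/mol at B3LYP-D3(BJ)/def2-SVP, 32.1 kcal/mol at B3LYP-D3(BJ)/def2-TZVP, 38.8 kcal/mol at PBE0-D3(BJ)/def2-SVP, 39.8 kcal/mol at PBE0-D3(BJ)/def2-TZVP and 40.5 kcal/mol at ωB97M-V/def2-TZVP. The blind forecast of 34.0 kcal/mol for the barrier in enthalpy above the minimum at the reactant end of the path at ωB97M-V/def2-TZVP//B3LYP-D3(BJ)/def2-SVP in the gas phase was 6.5 kcal/mol too low.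

That leaves the look of the transition state. The bond orders are of Wiberg's kind, in the IAO basis and the charges are IAO charges, at B3LYP-D3(BJ)/def2-SVP. The calculation assigns a bond order of 0.27 for C6-O4 at the transition state and a bond order of 0.51 for S5-C7. Two of the bonds that stay carry a bond order of 2.21 for C6-N1 and a bond order of 1.55 for C7-O4. On the sulfur atom, the structures show S5 with a charge of 0.35 e at the reactant end of the path and S5 with a charge of 0.11 e at the transition state. Measured along the path, C6-O4 stands at 74% of its change in bond order, and S5-C7 stands at 51% of its change in bond order. Across the pair, the two breaking bonds have made 62% of their change in bond order on average. The blind forecast that the transition state would be central does not hold: the saddle point is late.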